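Here is the step on the board, and you read it from left to right: `Cl[C:7]1=[CH:8][CH:4]=[CH:6]CC1.CN(C)C(=O)[C:9]#[CH:2]>>CN(C)C(=O)[C:9]1=[CH:2][C@@H:6]2CC[C@@:7]1(Cl)[CH:8]=[CH:4]2`. At first sight the forecaster reasoned that the ring would lock the diene in its reactive shape and that no conformational penalty should be paid. Partner A is `Cl[C:7]1=[CH:8][CH:4]=[CH:6]CC1`, which bears C4, C6, C7 and C8, and partner B is `[CH:2]#[C:9]C(=O)N(C)C`, which bears C2 and C9. Look at what must happen to these two molecules. Two bonds form, C7-C9 and C6-C2. C7 bears the chlorine and C9 bears the dimethylamide group, while C2 and C6 each carry one hydrogen.

How high should the climb be? The forecaster expected the carbonyl to lower the empty orbital of the alkyne and to polarize the triple bond. It reasoned that the amide would be a weaker activator than an ester or a ketone because the nitrogen lone pair would compete for the carbonyl. It assumed that an alkyne would be slightly less willing than an alkene to bend its substituents. From these points the forecaster inferred a single figure for the barrier.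

And which new bond should run in front? The forecaster reasoned that C2 would be the more electrophilic end of the alkyne, and it judged that C6-C2 should be the more advanced bond. It expected C7-C9 to lag with a substituent on each of its carbons. It reasoned that mild donation from the chlorine would put the larger diene coefficient on C6. It guessed one length for each bond, the two clearly unequal. What should the transition state look like, then? The forecaster pictured both bonds beyond bonding distance yet shortened from van der Waals contact. It concluded that the transition state should be central.

As drawn, from left to right, this step is a Diels-Alder reaction with an alkyne as the dienophile. Turning an acyl group about its bond to the alkyne carbon can give more than one saddle point, and this record holds one, so its barrier is not shown to be the lowest; a check of eight reactions of amide, aldehyde, trifluoromethyl ketone and diester alkynes (b3lyp-d3bj with def2-svp, up to five starts each) found two to four, the two lowest about the same in height on six, close on two.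

Now you turn to the calculation. What follows is electronic energy at ωB97M-V/def2-TZVP on geometries from B3LYP-D3(BJ)/def2-SVP in the gas phase, with each barrier counted from the separated molecules, wherever nothing else is named. How high is the barrier? Level after level on the same structures (the saddle point and the minima on both sides, from B3LYP-D3(BJ)/def2-SVP), the barrier in electronic energy above the separated molecules in the gas phase reads 9.2 kcal/mol at B3LYP-D3(BJ)/def2-SVP, 9.5 kcal/mol at B3LYP-D3(BJ)/6-31G(d), 14.0 kcal/mol at M06-2X/6-31G(d), 19.5 kcal/mol at ωB97X-D/def2-TZVP and 17.6 kcal/mol at ωB97M-V/def2-TZVP. The blind forecast of 23.0 kcal/mol for the barrier in electronic energy above the separated molecules at ωB97M-V/def2-TZVP//B3LYP-D3(BJ)/def2-SVP in the gas phase lies 5.4 kcal/mol over the calculated value. Across the whole step, the calculation gives a reaction energy of -51.9 kcal/mol at ωB97M-V/def2-TZVP//B3LYP-D3(BJ)/def2-SVP in the gas phase, in electronic energy, between the separate, relaxed molecules of the two sides.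

What of the path itself? The path runs in one stage. The saddle point carries a single imaginary frequency of 483i cm-1. Take the bond at the chlorine-bearing carbon: the optimised structure has a C7-C9 distance of 2.61 Å at the transition state. The forecast of 2.40 Å for C7-C9 is 0.21 Å shorter than the calculated value. Now the other new bond, where you find a C6-C2 distance of 2.02 Å. The forecast of 2.15 Å for C6-C2 is 0.13 Å longer than the calculated value and counts as a hit. For scale, you can set beside these a C7-C9 distance of 1.53 Å at the product end of the path and a C6-C2 distance of 1.52 Å.

By bond order is meant the Wiberg bond order in the IAO basis, by charge the IAO charge, at B3LYP-D3(BJ)/def2-SVP. Which way has charge moved by this point? Partner A has given up 0.12 e of charge at the transition state, and partner B has taken up 0.12 e of charge at the transition state. How far have the two new bonds come? The bond order of C6-C2 at the transition state, 0.43, is larger than that of C7-C9, 0.18. C7-C9 stands at 19% of its change in bond order at the transition state, and C6-C2 stands at 43% of its change in bond order. The two forming bonds have made 31% of their change in bond order on average. On the position of the transition state, the blind forecast that the transition state would be central does not hold: the transition state is early.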